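Problem. The amide `C=C(C)C(=O)NC(N)O` fragments in one step, `C=[C:4](C)[C:2](=O)[NH:3]C(N)O>>NC(O)[N:3]=[C:2]=O.C=[CH:4]C`, giving `NC(O)N=C=O` and `C=CC`. How high is the barrier, and what are the lengths of the three forming and breaking bonds at the transition state? On the convention of the answer: the level is B3LYP-D3/TZVP in the gas phase and the energies are given in electronic energy, unless something else is named; a barrier is counted from the reactant as the data set optimised it on its own. The energies are the RGD1 data set's own, at B3LYP-D3/TZVP; the set assigned the saddle point to this reaction with a trained classifier and reports no path followed from it at a DFT level; bond orders and charges are ours, at B3LYP-D3(BJ)/def2-SVP on the data set's geometries.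

Solution. The drawn structures fix what changes. In the reactant, N3 carries H3 and the carbon that bears the amino and hydroxyl groups, and it is bonded to the carbonyl carbon C2. C2 is in turn bonded to C4, the alkene carbon that bears the methyl group. In the products, the former H3 sits on C4 and the two fragments are separate molecules. The bond C4-H3 forms, N3-H3 breaks and C2-C4 breaks, while N3-C2 rises to a double bond. The reacting atoms N3, C2, C4 and H3 make a ring of four atoms at the transition state.

The question of the barrier comes next. The forecaster reasoned that a hydrogen handed between two atoms with only one carbon between them would have badly bent angles and poor orbital overlap at the saddle point. It reasoned that the conjugation of the amide would be disturbed while the new cumulated double bond would be only partly made. The forecaster thought the substituent on nitrogen to be a spectator, and it thought that the alkene carbon would make the breaking carbon-carbon bond somewhat stronger than an alkyl-carbonyl one. A very high barrier was therefore expected. For this case the calculation gives a barrier in electronic energy at B3LYP-D3/TZVP in the gas phase (above the reactant as the data set optimised it on its own) that comes to 82.1 kcal/mol. On that height: the blind forecast of 71.0 kcal/mol for the barrier in electronic energy at B3LYP-D3/TZVP in the gas phase (above the reactant as the data set optimised it on its own) was 11.1 kcal/mol too low. The energy balance of the two sides is a 20.2 kcal/mol reaction energy in electronic energy at B3LYP-D3/TZVP in the gas phase (between the molecules of the two sides, each as the data set optimised it on its own). For the back reaction the calculation gives a reverse barrier in electronic energy at B3LYP-D3/TZVP in the gas phase (above the separate products, each as the data set optimised it on its own) that comes to 61.9 kcal/mol.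

Where does the hydrogen stand in the four-membered ring? The forecaster expected it to be roughly in the middle of its transfer, and it expected the hydrogen to be slightly closer to the nitrogen than to the carbon. The calculated saddle point shows C4-H3 at 1.26 Å and N3-H3 at 1.53 Å and C2-C4 at 1.71 Å at the transition state. On the forming bond: the forecast of 1.45 Å for C4-H3 was 0.19 Å too long. On the breaking bond to nitrogen: the forecast of 1.35 Å for N3-H3 was 0.18 Å too short.

How far has each bond changed at the saddle point? On the meaning of the quantities used here: charges are IAO charges and bond orders are Wiberg bond orders in the IAO basis, at B3LYP-D3(BJ)/def2-SVP on the data set's geometries. For the two bonds to hydrogen the calculation gives a bond order of 0.47 for C4-H3 at the transition state and a bond order of 0.27 for N3-H3. The carbon-carbon bond of the ring has a bond order of 0.63 for C2-C4, and the bond that becomes part of the cumulated system has a bond order of 1.47 for N3-C2. As shares of the whole change: C4-H3 stands at 50% of its change in bond order, N3-H3 stands at 70% of its change in bond order, and C2-C4 stands at 33% of its change in bond order. On the hydrogen transfer against the cleavage of the skeleton: at the transition state, C2-C4 is less advanced than C4-H3, and N3-H3 is further along than C2-C4 at the transition state. On the average: the three forming and breaking bonds have made 51% of their change in bond order on average at the transition state, and the transition state is central. The spread among the three bonds is expressed by a synchronicity of 0.81 at the transition state.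

The answer: a barrier of 82.1 kcal/mol in electronic energy at B3LYP-D3/TZVP in the gas phase (above the reactant as the data set optimised it on its own); C4-H3 at 1.26 Å and N3-H3 at 1.53 Å and C2-C4 at 1.71 Å at the transition state.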